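`C[C:6]1(C)[CH:2]=[CH:9][C:4](c2cc(F)cc(F)c2)=[CH:3][S:8]1`

Notes to self on the thiopyran step. Two methyl groups sit on C6, the saturated ring carbon bonded to S8. A difluorophenyl group sits on C4, and C3, the other ring neighbour of S8, carries one hydrogen. The ring holds six atoms: S8, C6, C2, C9, C4 and C3. The step as drawn: `C[C:6]1(C)[CH:2]=[CH:9][C:4](c2cc(F)cc(F)c2)=[CH:3][S:8]1>>C[C:6](C)=[CH:2]/[CH:9]=[C:4](/c1cc(F)cc(F)c1)[CH:3]=[S:8]`. The step drawn here, read from left to right, is a six-electron ring opening of a 2H-thiopyran, in which the bond from sulfur to the saturated ring carbon breaks, to an open-chain thiocarbonyl compound with a cis middle double bond.

Reading the drawing, S8-C6 breaks. C6-C2 rises to a double bond, C9-C4 rises to a double bond and S8-C3 rises to a double bond. C2-C9 drops to a single bond, and C4-C3 drops to a single bond. In the open chain, C6 with its two methyl groups stands at one end and S8 at the other.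

The forecaster reasoned that the two methyl groups on C6 would weaken S8-C6 and lower the barrier a little. It expected the difluorophenyl group on C4 to give the open form and the transition state some extra stabilization by conjugation. The forecaster thought a long, polarizable carbon-sulfur single bond should stretch easily. The forecaster reasoned that the new carbon-sulfur double bond would be weak, so the open chain should lie somewhat above the ring. It expected the stretch of S8-C6 and the reorganization of the pi system to go on together, and it pictured a smooth path in one stage. The forecaster reasoned that a step only mildly uphill should have its transition state roughly midway between the two ends.

Conventions for these notes: unless the sentence names something else, read every energy as electronic energy at B3LYP-D3(BJ)/def2-SVP in the gas phase and every barrier as measured from the minimum at the reactant end of the path. Also, by bond order is meant the Wiberg bond order in the IAO basis, by charge the IAO charge.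

Now along the path, with S8-C6 as the bond to watch: at 51% of the stretch of the path in which the bonds change, the electronic energy at B3LYP-D3(BJ)/def2-SVP in the gas phase is 22.1 kcal/mol above the minimum at the reactant end of the path, with S8-C6 at 2.48 Å (bond order 0.50).

Where does the transition state lie? The transition state is reached at 73% of the stretch of the path in which the bonds change. The blind forecast that the transition state would be central does not hold: at the transition state the breaking bond stands at 78% of its change in bond order; under 40% counts as early and over 60% as late, so it is late; the per cent of the stretch measures something else, the place on the way.

How high is the climb? With the triple-zeta energies on the same geometry there is a 31.9 kcal/mol barrier above the minimum at the reactant end of the path, in electronic energy at ωB97M-V/def2-TZVP//B3LYP-D3(BJ)/def2-SVP in the gas phase. Next to it stands a 23.8 kcal/mol barrier above the minimum at the reactant end of the path, in electronic energy at B3LYP-D3(BJ)/def2-SVP in the gas phase. The blind forecast of 27.0 kcal/mol for the barrier in electronic energy above the minimum at the reactant end of the path at B3LYP-D3(BJ)/def2-SVP in the gas phase was 3.2 kcal/mol too high.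

As for the shape of the path, the blind forecast that the path would run in one stage holds: along the path the bonds change in one stage.

S8-C6 once more: at 100% of the stretch of the path in which the bonds change, the electronic energy at B3LYP-D3(BJ)/def2-SVP in the gas phase is 22.7 kcal/mol above the minimum at the reactant end of the path, with S8-C6 at 2.92 Å (bond order 0.09). At 100% of that stretch the path is not yet at its end: the energy there lies 2.7 kcal/mol above the minimum at the product end of the path. For the whole step the calculation gives a reaction energy that comes to 20.0 kcal/mol between the minima at the two ends of the path, in electronic energy at B3LYP-D3(BJ)/def2-SVP in the gas phase.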